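`COC[C:4](=[CH2:7])[CH2:3][S:6][C:1]#[N:8]`

Take the structure in front of you and begin with the reacting atoms. C3 is a methylene carbon that carries the sulfur S6, and S6 in turn carries the cyano group, whose carbon C1 is triply bonded to N8. Next door to C3 stands C4, which bears a methoxymethyl group and a double bond to the methylene end C7. You are looking at this step: `COC[C:4](=[CH2:7])[CH2:3][S:6][C:1]#[N:8]>>COC[C:4]([CH2:7][N:8]=[C:1]=[S:6])=[CH2:3]`. What must change? N8-C7 forms and S6-C3 breaks. Read the product and you can see the rest: C1-S6 rises to a double bond, C3-C4 rises to a double bond, and C4-C7 drops to a single bond. N8-C1 is drawn as a double bond in the product.

As drawn, from left to right, this step is a [3,3]-sigmatropic rearrangement of an allylic cyanate or thiocyanate to an isocyanate or isothiocyanate.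

At the saddle point the reacting atoms form a ring of six atoms: C3, C4, C7, N8, C1 and S6. That saddle point and the minima on both sides were optimised at B3LYP-D3(BJ)/def2-SVP, and each other level you will meet today is a single point on those geometries. So two questions are open. How high is the barrier for this step, and how far does that number differ from level to level?

Start at the level of the geometries. Unless something else is named, an energy here is an electronic energy at B3LYP-D3(BJ)/def2-SVP in the gas phase and a barrier is counted from the reactant at its lowest located minimum. The calculation arrives at a barrier that comes to 19.8 kcal/mol above the reactant at its lowest located minimum, in electronic energy at B3LYP-D3(BJ)/def2-SVP in the gas phase. And the energy balance of the step? It comes out as a reaction energy of -12.1 kcal/mol between the reactant and the product, each at its lowest located minimum, in electronic energy at B3LYP-D3(BJ)/def2-SVP in the gas phase.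

Now for the other levels. Two of them share a functional and differ in basis set, so take those one after the other. What does the first of the pair give you? On those same geometries you get a barrier that comes to 26.5 kcal/mol above the reactant at its lowest located minimum, in electronic energy at M06-2X/6-311+G(d,p)//B3LYP-D3(BJ)/def2-SVP in the gas phase. For the two ends of the step you get a reaction energy of -6.2 kcal/mol between the reactant and the product, each at its lowest located minimum, in electronic energy at M06-2X/6-311+G(d,p)//B3LYP-D3(BJ)/def2-SVP in the gas phase. How large is the shift against the level of the geometries? In electronic energy in the gas phase, the change from B3LYP-D3(BJ)/def2-SVP to M06-2X/6-311+G(d,p)//B3LYP-D3(BJ)/def2-SVP raises the barrier, counted from the reactant at its lowest located minimum, by 6.7 kcal/mol.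

Next, the second of the pair. Here you find a barrier that comes to 27.2 kcal/mol above the reactant at its lowest located minimum, in electronic energy at M06-2X/def2-TZVP//B3LYP-D3(BJ)/def2-SVP in the gas phase. The two ends of the step stand apart by a reaction energy of -6.0 kcal/mol between the reactant and the product, each at its lowest located minimum, in electronic energy at M06-2X/def2-TZVP//B3LYP-D3(BJ)/def2-SVP in the gas phase. And the shift? In electronic energy in the gas phase, the change from B3LYP-D3(BJ)/def2-SVP to M06-2X/def2-TZVP//B3LYP-D3(BJ)/def2-SVP raises the barrier, counted from the reactant at its lowest located minimum, by 7.4 kcal/mol.

One level remains, with another functional and the basis set of the level you have just seen. What comes out for it on the same geometries? The calculation places the step at a barrier that comes to 23.8 kcal/mol above the reactant at its lowest located minimum, in electronic energy at PBE0-D3(BJ)/def2-TZVP//B3LYP-D3(BJ)/def2-SVP in the gas phase. For the ends of the step you read a reaction energy of -8.0 kcal/mol between the reactant and the product, each at its lowest located minimum, in electronic energy at PBE0-D3(BJ)/def2-TZVP//B3LYP-D3(BJ)/def2-SVP in the gas phase. Once more, the shift: in electronic energy in the gas phase, the change from B3LYP-D3(BJ)/def2-SVP to PBE0-D3(BJ)/def2-TZVP//B3LYP-D3(BJ)/def2-SVP raises the barrier, counted from the reactant at its lowest located minimum, by 4.0 kcal/mol.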